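What does "the barrier" mean for this step, and how high is it?

Start from the drawing: `C[C@:6](c1ccc(O)cc1)([CH2:2][CH:4]=[CH2:9])[CH:8]=[CH2:5]>>C/[C:6](c1ccc(O)cc1)=[CH:8]\[CH2:5][CH2:9][CH:4]=[CH2:2]`. C6 is a quaternary carbon that bears a methyl group, a para-hydroxyphenyl group, the alkene carbon C8 and the methylene carbon C2. C2 is joined to C4, which carries the terminal methylene C9, and C8 carries the terminal methylene C5. Reading from left to right, C9-C5 forms and C2-C6 breaks; C9-C4 and C8-C5 each drop to a single bond, while C4-C2 and C6-C8 each rise to a double bond.

The step drawn here, read from left to right, is a Cope rearrangement.

At the saddle point the reacting atoms form a ring of six atoms, in a boat shape.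

The forecaster reasoned that the aryl group on C6 would delocalize radical-like character and lower the barrier. It reasoned that the methyl group would add a little stabilization. The forecaster expected the boat to cost energy against a chair. It expected the aryl and methyl groups to make that cost worse. The forecaster reasoned that trading a terminal alkene for a trisubstituted one conjugated with the ring would favour the product. It expected the loss of the quaternary centre to favour the product too.

Now for the energies: the level is ωB97M-V/def2-TZVP//B3LYP-D3(BJ)/def2-SVP in the gas phase, the energies are given in electronic energy and a barrier is counted from the reactant at its lowest located minimum, unless something else is named.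

For this boat saddle point the calculation finds a barrier that comes to 45.2 kcal/mol in electronic energy above the reactant at its lowest located minimum at ωB97M-V/def2-TZVP//B3LYP-D3(BJ)/def2-SVP in the gas phase. As for the height of this climb, the blind forecast of 35.0 kcal/mol for the barrier in electronic energy above the reactant at its lowest located minimum at ωB97M-V/def2-TZVP//B3LYP-D3(BJ)/def2-SVP in the gas phase proved 10.2 kcal/mol too low.

Here your question comes back, for one saddle point can carry several numbers. Keep the geometries and change only the method of reckoning the energy.

On the geometries optimised at B3LYP-D3(BJ)/def2-SVP, the saddle point's and those of the minima on both sides, the barrier in electronic energy above the reactant at its lowest located minimum in the gas phase comes to 35.4 kcal/mol at B3LYP-D3(BJ)/def2-SVP, 39.2 kcal/mol at PBE0-D3(BJ)/def2-SVP, 38.1 kcal/mol at PBE0-D3(BJ)/def2-TZVP, 45.3 kcal/mol at ωB97X-D/def2-SVP and 45.2 kcal/mol at ωB97M-V/def2-TZVP.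

Each of these can be set against the level of the geometries. The first comparison stays with the same basis set: from B3LYP-D3(BJ)/def2-SVP to PBE0-D3(BJ)/def2-SVP//B3LYP-D3(BJ)/def2-SVP the barrier, counted from the reactant at its lowest located minimum, rises by 3.8 kcal/mol; both barriers are in electronic energy in the gas phase. The second comparison changes the basis set too: from B3LYP-D3(BJ)/def2-SVP to PBE0-D3(BJ)/def2-TZVP//B3LYP-D3(BJ)/def2-SVP the barrier, counted from the reactant at its lowest located minimum, rises by 2.7 kcal/mol; both barriers are in electronic energy in the gas phase. The third brings in another functional: from B3LYP-D3(BJ)/def2-SVP to ωB97X-D/def2-SVP//B3LYP-D3(BJ)/def2-SVP the barrier, counted from the reactant at its lowest located minimum, rises by 9.9 kcal/mol; both barriers are in electronic energy in the gas phase.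

Last comes where the step leads.

The path ends with a reaction energy that comes to -3.6 kcal/mol in electronic energy between the minima at the two ends of the path at ωB97M-V/def2-TZVP//B3LYP-D3(BJ)/def2-SVP in the gas phase.

The same path shows a reaction energy that comes to -6.1 kcal/mol in electronic energy between the minima at the two ends of the path at B3LYP-D3(BJ)/def2-SVP in the gas phase.

The step delivers a reaction energy that comes to -3.0 kcal/mol in electronic energy between the reactant and the product, each at its lowest located minimum at ωB97M-V/def2-TZVP//B3LYP-D3(BJ)/def2-SVP in the gas phase.

The blind forecast of -9.0 kcal/mol for the reaction energy in electronic energy between the reactant and the product, each at its lowest located minimum at ωB97M-V/def2-TZVP//B3LYP-D3(BJ)/def2-SVP in the gas phase proved 6.0 kcal/mol too low.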